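`C/[N:1]=[N+:4](\C)[N-:3]C.C1[CH:2]=[CH:5]1>>C[N:1]1[N:4](C)[N:3](C)[C@H:5]2C[C@@H:2]12`

`COC(=O)[N-:3]/[N+:4](C)=[N:1]/C.C1[CH:2]=[CH:5]1>>COC(=O)[N:3]1[N:4](C)[N:1](C)[C@H:2]2C[C@@H:5]12`

Taken from left to right as drawn, the one reaction is a 1,3-dipolar cycloaddition of an azimine to an alkene and so is the other.

The methyl member and the methoxycarbonyl member share one alkene on the left-hand side, a three-membered carbon ring with its double bond between C2 and C5. In both, the azimine is a chain of three nitrogens, N1, N4 and N3, with a methyl group on N1 and another on the middle atom N4. N4 carries the positive formal charge and N3 the negative one. On the right-hand side of each reaction stands one molecule: a five-membered ring of N1, N4, N3, C5 and C2, fused along C2-C5 to the three-membered ring. The right-hand side has two bonds that the left-hand side lacks: N1-C2 forms and N3-C5 forms. N1-N4 drops to a single bond, C2-C5 drops to a single bond, and the formal charges on N4 and N3 are gone. The one group that is changed sits on N3: a methyl group in the methyl member, and in the methoxycarbonyl member a methoxycarbonyl group, bonded to N3 through its carbonyl carbon. N3 is an atom whose bonds change, and the group stands on that atom on both sides.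

For both members the reaction energy is taken between the separate, relaxed molecules of the two sides, right-hand side less left-hand side; the structures of reactants and products were optimised once, at B3LYP-D3(BJ)/def2-SVP, and their harmonic frequencies come from that level too; neither the level nor the medium changes: each number is a reaction energy at B3LYP-D3(BJ)/def2-SVP in the gas phase; lower means further towards the negative; at 1.0 kcal/mol or less apart, two reaction energies are too close to call; in the free energies the temperature is 298.15 K and each molecule is an ideal gas at 1 atm; where two molecules become one, the free motion of two is traded for vibration in one, and the entropy so lost puts the reaction energy in free energy above the electronic one.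

Taken in electronic energy, the reaction energy is -56.5 kcal/mol in the methyl member's case and -69.4 kcal/mol in the methoxycarbonyl member's: a difference of 12.9 kcal/mol, and the methoxycarbonyl member lies lower.

In free energy, -38.5 kcal/mol is computed as the reaction energy of the methyl member, -50.8 kcal/mol as that of the methoxycarbonyl member: a difference of 12.3 kcal/mol, and the methoxycarbonyl member lies lower.

Subtracting the methyl member's reaction energy from the methoxycarbonyl member's gives the energy of a formal exchange: the methoxycarbonyl member's reaction forwards, the methyl member's backwards.

The shifts from electronic energy to free energy are +18.0 kcal/mol (the methyl member) and +18.6 kcal/mol (the methoxycarbonyl member); that takes the difference from -12.9 kcal/mol to -12.3 kcal/mol: a change of 0.6 kcal/mol.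

For 289 pairs from 214 reactions of the class, 0.6 kcal/mol is the median size of a difference's change, 19.2 kcal/mol that of a reaction energy's shift; in eight pairs out of ten the change is 1.0 kcal/mol or less; ranking is possible in electronic energy for 224 pairs: in free energy the ranking comes out the same in 208, opposite in none, too close to call in 16; this pair is part of that count.

In the case of one more pair from this class, carry the difference in electronic energy over unchanged; eight times out of ten the difference in free energy lies within 1.0 kcal/mol of that; the ranking is kept in 208 of 224 ranked pairs; single reaction energies are shifted at least twice as much, 19.2 kcal/mol against 0.6 kcal/mol in the median; what is measured is the change of the kind of energy, not the error of the harmonic treatment.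

In this pair the difference changes by 0.6 kcal/mol, within the rule's 1.0 kcal/mol; and the methoxycarbonyl member keeps the lower reaction energy from electronic energy to free energy.

How often such an estimate holds was counted on some computed cases of the class; for further cases it may hold less often.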